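Let us start with what is drawn. The diene `[CH2:2]=[CH:9]/[CH:4]=[CH:7]/Cl` carries a chlorine on its terminus C7, while the other terminus, C2, is a plain methylene end. The alkene partner `[CH2:6]=[C:5](F)C(=O)OC` has both a fluorine and the methyl ester group on C5, and C6 is again a methylene end. To reach `COC(=O)[C@@:5]1(F)[CH2:2][CH:9]=[CH:4][C@H:7](Cl)[CH2:6]1`, C2-C5 forms and C7-C6 forms, C9-C4 rises to a double bond, and C2-C9, C4-C7 and C5-C6 each drop to a single bond. The reacting atoms form a ring of six at the saddle point, which is exo and has the ester carbonyl group s-cis to the reacting C5-C6 double bond.

How high would we put the climb from the drawing alone? The forecaster reasoned that the ester group pulls electron density out of the alkene and should ease the addition relative to a bare alkene. It thought the fluorine on C5 and the chlorine on C7 would get in the way at the forming bonds, and it thought the chlorine would help the diene only mildly. A carbon that ends up with four non-hydrogen neighbours should, in the forecaster's view, make the addition slower. For the reaction energy the forecaster argued that trading two pi bonds for two sigma bonds should release a good deal of energy, and that the halogens and the quaternary centre would take some of it back.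

Now we need a convention: unless something else is named, an energy here is an electronic energy at ωB97M-V/def2-TZVP on geometries from B3LYP-D3(BJ)/def2-SVP in the gas phase, and a barrier is counted from the separated molecules. With that fixed, the calculation gives a barrier in electronic energy above the separated molecules at ωB97M-V/def2-TZVP//B3LYP-D3(BJ)/def2-SVP in the gas phase that comes to 19.1 kcal/mol. On the height of the saddle point, the blind forecast of 23.0 kcal/mol for the barrier in electronic energy above the separated molecules at ωB97M-V/def2-TZVP//B3LYP-D3(BJ)/def2-SVP in the gas phase was 3.9 kcal/mol too high. The product side comes out with a -49.2 kcal/mol reaction energy in electronic energy between the separate, relaxed molecules of the two sides at ωB97M-V/def2-TZVP//B3LYP-D3(BJ)/def2-SVP in the gas phase. The blind forecast of -36.0 kcal/mol for the reaction energy in electronic energy between the separate, relaxed molecules of the two sides at ωB97M-V/def2-TZVP//B3LYP-D3(BJ)/def2-SVP in the gas phase was 13.2 kcal/mol too high.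

That is one way to quote the barrier, and we can walk through the kinds of energy. With the vibrations at their ground level, going from electronic energy to electronic energy with zero-point energy at B3LYP-D3(BJ)/def2-SVP in the gas phase raises the barrier, counted from the separated molecules, by 1.6 kcal/mol. One kind further, going from electronic energy to enthalpy at B3LYP-D3(BJ)/def2-SVP in the gas phase moves the barrier, counted from the separated molecules, by 0.8 kcal/mol, which counts as about the same. The free energy of activation is the free-energy gap between the saddle point and the chosen starting point, thermal and entropic terms included, and it is the quantity that enters a rate expression. For our saddle point we find a barrier in free energy (low modes after Grimme, 1 atm) above the separated molecules at ωB97M-V/def2-TZVP//B3LYP-D3(BJ)/def2-SVP in the gas phase that comes to 34.6 kcal/mol. Changing the standard state, we write down a barrier in free energy (low modes after Grimme, 1 M) above the separated molecules at ωB97M-V/def2-TZVP//B3LYP-D3(BJ)/def2-SVP in the gas phase that comes to 32.7 kcal/mol.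

The remaining question is from where we count. The two partners can meet in a complex, and from that zero the same saddle point shows a barrier in electronic energy above the complex of the two partners at ωB97M-V/def2-TZVP//B3LYP-D3(BJ)/def2-SVP in the gas phase that comes to 21.9 kcal/mol.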